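Which groups sit on the reacting atoms, and which atoms are joined to which? The reaction as drawn is `C[C:7]#[N+:4][CH-:8][C:2](Cc1ccccc1)=[CH2:6]>>C[C:7]1=[N:4][CH:8]=[C:2](Cc2ccccc2)[CH2:6]1`.

As drawn, from left to right, this step is a 1,5-electrocyclisation of a C-vinyl nitrile ylide.

The reactant `[CH2:6]=[C:2]([CH-:8][N+:4]#[C:7]C)Cc1ccccc1` is an open chain with five labelled atoms in a row. C7 carries a methyl group and a triple bond to N4, and N4 bears the formal positive charge. N4 is joined to C8, a carbon with one hydrogen and the formal negative charge. C8 is joined to C2, which carries a benzyl group and a double bond to C6. C6 is a methylene end with two hydrogens. The benzyl group is attached to C2 through its own methylene carbon, and its phenyl ring holds no labelled atom.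

Which atoms meet? C7 and C6 stand at the two ends of the labelled chain. The new bond C7-C6 forms between them. It is the one bond formed in this step, and no bond breaks.

What becomes of the multiple bonds? C7-N4 drops to a double bond. C2-C6 drops to a single bond. C8-C2 rises to a double bond.

What is new in the product? The molecule `CC1=NC=C(Cc2ccccc2)C1` is a neutral five-membered ring of four carbons and one nitrogen, and neither formal charge remains. The methyl group now sits on a ring carbon of the carbon-nitrogen double bond, the benzyl group on a ring carbon of the carbon-carbon double bond, and the former methylene end is a ring methylene.

Gas phase, electronic energies, barriers from the reactant at its lowest located minimum; the geometries come from B3LYP-D3(BJ)/def2-SVP.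

From B3LYP-D3(BJ)/def2-SVP to ωB97M-V/def2-TZVP this step's barrier goes from 14.4 kcal/mol to 10.9 kcal/mol: by -3.5 kcal/mol.

In its class, 66 steps computed alike, the same change comes to -2.7 kcal/mol in the median and to between -3.4 kcal/mol and -2.2 kcal/mol in eight of ten: this step lies under the lower end of that span.

What to allow for on a next step of this class computed alike: 0.7 kcal/mol around the barrier at B3LYP-D3(BJ)/def2-SVP with the class's median added, as in eight of ten or more of these steps.

This step's own sum, 11.7 kcal/mol, misses its barrier at ωB97M-V/def2-TZVP by 0.8 kcal/mol: more than the allowance; with nothing added the two barriers lie 3.5 kcal/mol apart; this step is one of the 66 steps counted.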